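What does it cost to get from the left of this scheme to the right? Here is the reaction as drawn: `CC(=O)Nc1ccc2nc(NCC[N:4](C)C)ccc2c1.[CH3:7][Br:2]>>CC(=O)Nc1ccc2nc(NCC[N+:4](C)(C)[CH3:7])ccc2c1.[Br-:2]`. As drawn, from left to right, this step is a displacement of halide from an alkyl halide by a tertiary amine.

Read the drawing with me, atom by atom. Which bonds change? There are two: N4-C7 forms and C7-Br2 breaks. What sits on the reacting atoms? N4 carries two methyl groups and a two-carbon chain, and that chain ends at an amine nitrogen on a fused pair of six-membered rings, with an acetamide group on the other ring. C7 carries three hydrogens and Br2. On the right of the scheme N4 is a cationic nitrogen with four carbons on it, and Br2 stands alone as bromide.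

So what do you want to know next? What does the transition state look like?

How do N4, C7 and Br2 stand to one another there? The calculation finds an angle N4-C7-Br2 of 178° at the transition state. How long are the two reacting bonds? The optimised geometry has 1.98 Å for N4-C7 and 2.46 Å for C7-Br2 at the transition state. Now put the two outer pictures next to it: you have C7-Br2 measuring 1.95 Å at the reactant end of the path and N4-C7 measuring 1.50 Å at the product end of the path.

How much bonding does each of the two carry at the saddle point? For that question, the charges are GFN2-xTB charges and the bond orders are of Wiberg's kind from GFN2-xTB, on the potential's geometries. The optimised structure carries an N4-C7 bond order of 0.36 at the transition state and a C7-Br2 bond order of 0.58.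

Which partner gives, and which one receives? The substrate has given up charge at the transition state, and the bromomethane has taken up charge at the transition state.

Now back to the question you began with, the cost. Trained on ωB97M-V/def2-TZVPD data, the neural network potential OrbMol v2 supplied geometries and energies; only one starting conformer was followed. The level is OrbMol v2 in the gas phase, the energies are given in free energy (low modes after Grimme, 1 atm) and a barrier is counted from the complex of the two partners, unless something else is named. The climb comes out as a 25.5 kcal/mol barrier.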